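Which bonds change, between which atoms, in `CO/[CH:1]=[CH:8]/[CH:6]=[CH:9]/COC/[CH:4]=[CH:5]/OC>>CO[C@H:1]1[CH:8]=[CH:6][C@H:9]2COC[C@H:4]2[C@@H:5]1OC`, and what sits at the reacting atoms?

As drawn, from left to right, this step is an intramolecular Diels-Alder reaction.

Two new bonds form, C1-C5 and C9-C4, and no bond breaks. C1-C8, C6-C9 and C5-C4 each drop to a single bond, and C8-C6 rises to a double bond.

The reactant is one open chain with three carbon-carbon double bonds, all drawn trans. Four of its carbons, C1, C8, C6 and C9, make up the diene: the C1-C8 double bond and the C6-C9 double bond, joined by the C8-C6 single bond. C1, one end of the diene, carries a methoxy group and one hydrogen. C8 and C6, the inner carbons, carry one hydrogen each. C9, the other end, carries one hydrogen and a methylene group. That methylene group is bonded to an oxygen atom, and the oxygen to a second methylene group, which stands on C4. The tether between C9 and C4 therefore has three atoms: carbon, oxygen, carbon. C4 and C5 are the two carbons of the third double bond. C4 carries one hydrogen and the tether, and C5 carries one hydrogen and the second methoxy group.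

The product `CO[C@H:5]1[C@@H:4]2COC[C@@H:9]2[CH:6]=[CH:8][C@@H:1]1OC` has two new rings. One is a six-membered carbocycle of C1, C8, C6, C9, C4 and C5, with its one double bond at C8-C6. The other, fused to it at C9-C4, is a five-membered ring that contains the tether and its oxygen. C1 and C5, now neighbours, each bear a methoxy group and one hydrogen, and C1, C5, C9 and C4 are stereocentres as drawn.

Counted from the reactant at its lowest located minimum; in this class one molecule passes through the saddle point; all at B3LYP-D3(BJ)/def2-SVP, geometries and harmonic frequencies too, as an ideal gas at 298.15 K and 1 atm.

Added here are the changes in zero-point energy and thermal enthalpy and the entropy term, which is minus the temperature times the change in entropy.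

A correction of +2.7 kcal/mol leads from 28.1 kcal/mol in electronic energy to 30.8 kcal/mol in free energy.

The entropy term alone comes to +3.9 kcal/mol: a single molecule keeps its translation and nearly all its rotation on the way to the saddle point.

338 reactions of the class are counted: their median correction is +4.1 kcal/mol, and four of five run from +2.8 kcal/mol to +5.1 kcal/mol; here it lies under that range.

Among these reactions a correction of +4.1 kcal/mol brought the electronic barrier to the one in free energy, within a margin of 1.3 kcal/mol, in at least four cases in five.

28.1 kcal/mol plus 4.1 kcal/mol makes 32.2 kcal/mol; computed: 30.8 kcal/mol; the gap, 1.4 kcal/mol, lies outside the margin.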